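For the step `C[C@@H:2]1[O:3][C:8](=O)[CH2:9][CH:5]=[C:4]1Oc1ccccc1>>C/[CH:2]=[C:4](/Oc1ccccc1)[CH:5]=[CH2:9].O=[C:8]=[O:3]`, what stands on each side, which bonds are gone, and which are new?

The answer starts at the four ring atoms where the two breaking bonds end. C2 carries a methyl group and one hydrogen, and its configuration is specified in the drawing. O3 is the ring oxygen of the ester group, and C8 is its carbonyl carbon, with a second oxygen as the carbonyl oxygen. C9 is a methylene group. The phenoxy group sits on C4, the ring neighbour of C2, and C4 is also one end of the ring double bond to C5.

As drawn, from left to right, this step is a retro-hetero-Diels-Alder loss of carbon dioxide from a 3,6-dihydro-2-pyranone to a diene.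

The reactant side is the single molecule `C[C@@H:2]1[O:3][C:8](=O)[CH2:9][CH:5]=[C:4]1Oc1ccccc1`, a six-membered ring with an ester group in it. The product side holds two molecules: the open-chain diene `[CH2:9]=[CH:5]/[C:4](=[CH:2]\C)Oc1ccccc1` and carbon dioxide, `O=[C:8]=[O:3]`. C2-O3 breaks and C9-C8 breaks, which cuts the ring at two places and sets free the unit of C8, O3 and the carbonyl oxygen. O3-C8 rises to a double bond, so C8 ends up with two double bonds to oxygen. In the diene, C4-C2 rises to a double bond and C9-C5 rises to a double bond, and C5-C4 drops to a single bond. C9 is now a terminal methylene group. C2 is no longer a stereocentre: the drawing places its methyl group and the phenoxy group on opposite sides of the C4-C2 double bond.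

A reaction energy here is the product side's energy less the reactant side's, taken between the separate, relaxed molecules of the two sides; in this class one molecule becomes two; the geometries, the harmonic frequencies and the energies all come from one level, B3LYP-D3(BJ)/def2-SVP in the gas phase. This step's reaction energy is 3.7 kcal/mol in electronic energy and 0.0 kcal/mol with zero-point energy: a correction of -3.7 kcal/mol. Zero-point energy is what vibrations hold even at absolute zero; where one molecule splits, some of its vibrations turn into translation and rotation of the two parts, which takes from the product side's zero-point energy. Over all 8,144 computed steps in which one molecule becomes two, whatever their class, none larger than 24 non-hydrogen atoms, the correction has a median of -3.8 kcal/mol, and four in five lie between -5.0 kcal/mol and -2.4 kcal/mol; without a class to go by, the estimate is the electronic reaction energy less 3.8 kcal/mol, give or take 1.4 kcal/mol. Among 492 counted steps of this class the median correction is -3.6 kcal/mol; -3.9 kcal/mol to -3.3 kcal/mol holds four in five; the step told here stands inside that range. The reaction energy with zero-point energy of a further step of this class is estimated by its electronic reaction energy less 3.6 kcal/mol, the margin being 0.3 kcal/mol, as far as that range reaches from the median; what the margin covers is the correction's spread, not the error of a reaction energy. This step by the coarser rule: -0.1 kcal/mol, against 0.0 kcal/mol from the calculation, a gap of 0.1 kcal/mol, inside that rule's margin of 1.4 kcal/mol. The class's rule, worked likewise: 3.7 kcal/mol less 3.6 kcal/mol gives 0.1 kcal/mol, 0.1 kcal/mol from the computed 0.0 kcal/mol, inside the class's margin of 0.3 kcal/mol; here the two rules come equally near.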